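I start with what is drawn. The reactant is `N/[CH:5]=[CH:8]\C[C:3](=O)[C:2](=O)O`. C5 carries the amino group and is double-bonded to C8. C8 is joined through a methylene group to C3, the ketone carbon. C3 is bonded to C2, the carbon of the carboxylic acid group. The product is `N[CH:5]([C:2](=O)O)[CH:8]1C[C:3]1=O`. There C8, the methylene carbon and C3 make a ring of three atoms, and the acid group sits on C5 next to the amino group.

I list the changes. C3-C8 forms. C2-C5 forms. C2-C3 breaks. C5-C8 drops to a single bond. The reacting atoms C2, C3, C8 and C5 form a ring of four atoms at the transition state.

What would one expect from the structures alone? The forecaster reasoned that the nitrogen lone pair would push electron density through C5 onto C8. It reasoned that C3 would be the natural partner for C8, so that the ring closure should come first. The forecaster thought that C5 would then be left short of electrons, so that C2 could slide across from C3. It therefore expected a single transition state but two distinguishable stages, a ring closure and then a shift of the carboxyl carbon. The forecaster judged the small-ring ketone product to be costly, and it expected the transition state to lie late. It expected a barrier above that of ordinary enamine additions.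

Now I walk the path. I need conventions: barriers are counted from the minimum at the reactant end of the path; unless something else is named they are given in electronic energy, in the gas phase, at B3LYP-D3(BJ)/def2-SVP. Also, the bond orders are of Wiberg's kind, in the IAO basis.

I look at the start of the stretch and ask where the three bonds stand. In the calculation, at 2% of the stretch of the path in which the bonds change the electronic energy at B3LYP-D3(BJ)/def2-SVP in the gas phase is 17.9 kcal/mol above the minimum at the reactant end of the path, with C2-C5 at 2.73 Å (bond order 0.02), C3-C8 at 2.07 Å (0.15), C2-C3 at 1.57 Å (0.87).

Next I want the top. Where does it lie? The computed path answers that the transition state comes at 59% of the stretch of the path in which the bonds change. On that location: the blind forecast that the transition state would be late does not hold: judged by how far the bond changes have come, the transition state is central.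

How high is it? The climb comes out as a barrier of 77.4 kcal/mol in electronic energy above the minimum at the reactant end of the path at B3LYP-D3(BJ)/def2-SVP in the gas phase. A second level on the same geometry gives a barrier of 79.3 kcal/mol in electronic energy above the minimum at the reactant end of the path at ωB97M-V/def2-TZVP//B3LYP-D3(BJ)/def2-SVP in the gas phase. For the height, the blind forecast of 40.0 kcal/mol for the barrier in electronic energy above the minimum at the reactant end of the path at B3LYP-D3(BJ)/def2-SVP in the gas phase lies 37.4 kcal/mol under the calculated value.

Which bond has come furthest at the top? I check the ring closure against the others. C3-C8 is further along than C2-C3 at the transition state. Likewise, at the transition state, C3-C8 is further along than C2-C5.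

Now the sequence over the whole stretch. I take the bonds one by one. For the ring closure, C3-C8 is half changed at 39% of the stretch of the path in which the bonds change. For the cleavage, C2-C3 is half changed at 57% of that stretch. For the new bond to the acid carbon, C2-C5 is half changed at 69% of that stretch. The blind forecast that C3-C8 would change before C2-C3 along the path holds: along the path C2-C3 lags behind C3-C8.

Does the path pause anywhere between these events? As to its shape, the forecast that the path would run in two stages does not hold: the path runs in one stage.

I finish at the product end and look at the same three bonds once more. There, at 98% of the stretch of the path in which the bonds change the electronic energy at B3LYP-D3(BJ)/def2-SVP in the gas phase is 44.4 kcal/mol above the minimum at the reactant end of the path, with C2-C5 at 1.74 Å (bond order 0.81), C3-C8 at 1.47 Å (0.94), C2-C3 at 2.42 Å (0.03).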